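What sits on the reacting atoms in `CO[c:8]1[cH:5][cH:7]o[cH:1]1.Clc1ccc(C[CH:9]=[O:4])cc1>>CO[C:8]1=[CH:5][C@H:7]2O[C@@H:1]1[C@H:9](Cc1ccc(Cl)cc1)[O:4]2`? In the furan ring, the ring oxygen is joined to both C1 and C7, and a methoxy group stands on C8, next to C1. On the other partner, C9 is the aldehyde carbon, double-bonded to O4 and carrying a methylene arm to a chlorophenyl ring. Which bonds must change? Two bonds form, C1-C9 and C7-O4. C9-O4 drops to a single bond, C8-C5 rises to a double bond, and C1-C8 and C5-C7 drop to single bonds. The step drawn here, read from left to right, is a hetero-Diels-Alder reaction of a diene with a heterodienophile. The reacting atoms form a ring of six atoms at the exo transition state.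

What should such a step cost, judged from the drawings alone? The forecaster reasoned that the furan ring would give up its ring stabilisation in the bicyclic product. The forecaster argued that the carbonyl pi bond should be stronger than an alkene pi bond. The forecaster judged that the methoxy group and the unconjugated aldehyde would make a polar pair without strong activation. The forecaster concluded that both the barrier and the reaction energy should carry these costs.

Any number needs a stated convention before it can be trusted. The setting, unless another is named: electronic energy, ωB97M-V/def2-TZVP//B3LYP-D3(BJ)/def2-SVP, the gas phase, with a barrier measured from the separated molecules. With that fixed, the calculation finds a barrier of 17.9 kcal/mol above the separated molecules, in electronic energy at ωB97M-V/def2-TZVP//B3LYP-D3(BJ)/def2-SVP in the gas phase. The blind forecast of 27.0 kcal/mol for the barrier in electronic energy above the separated molecules at ωB97M-V/def2-TZVP//B3LYP-D3(BJ)/def2-SVP in the gas phase proved 9.1 kcal/mol too high.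

From where is that climb counted, though? The two partners can also sit together as a complex at the reactant end of the path, and that minimum is a starting point of its own. The same saddle point then carries a barrier of 24.1 kcal/mol above the complex of the two partners, in electronic energy at ωB97M-V/def2-TZVP//B3LYP-D3(BJ)/def2-SVP in the gas phase. Counted from the complex of the two partners the barrier in electronic energy at B3LYP-D3(BJ)/def2-SVP in the gas phase is 7.8 kcal/mol higher than counted from the separated molecules. Keep basis-set superposition in mind: with a double-zeta basis, partners that sit close use each other's basis functions, so the complex and the saddle point both come out a few kcal/mol too low relative to the separated molecules.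

How much of the barrier hangs on the method, with the structures left alone? Keeping the structures of the saddle point and of the minima on both sides as B3LYP-D3(BJ)/def2-SVP gave them, the barrier in electronic energy above the separated molecules in the gas phase is 16.6 kcal/mol at B3LYP-D3(BJ)/def2-SVP, 14.6 kcal/mol at B3LYP-D3(BJ)/6-31G(d), 20.0 kcal/mol at B3LYP-D3(BJ)/def2-TZVP, 18.1 kcal/mol at ωB97X-D/6-311+G(d,p) and 17.9 kcal/mol at ωB97M-V/def2-TZVP. Two of these comparisons keep the functional and change the basis. From B3LYP-D3(BJ)/def2-SVP to B3LYP-D3(BJ)/6-31G(d)//B3LYP-D3(BJ)/def2-SVP the barrier, counted from the separated molecules, falls by 2.0 kcal/mol; both barriers are in electronic energy in the gas phase. From B3LYP-D3(BJ)/def2-SVP to B3LYP-D3(BJ)/def2-TZVP//B3LYP-D3(BJ)/def2-SVP the barrier, counted from the separated molecules, rises by 3.4 kcal/mol; both barriers are in electronic energy in the gas phase. The third changes the functional as well. From B3LYP-D3(BJ)/def2-SVP to ωB97X-D/6-311+G(d,p)//B3LYP-D3(BJ)/def2-SVP the barrier, counted from the separated molecules, rises by 1.5 kcal/mol; both barriers are in electronic energy in the gas phase.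

Where does the step lead? The step has a reaction energy that comes to -6.2 kcal/mol between the separate, relaxed molecules of the two sides, in electronic energy at ωB97M-V/def2-TZVP//B3LYP-D3(BJ)/def2-SVP in the gas phase. The blind forecast of -4.0 kcal/mol for the reaction energy in electronic energy between the separate, relaxed molecules of the two sides at ωB97M-V/def2-TZVP//B3LYP-D3(BJ)/def2-SVP in the gas phase proved 2.2 kcal/mol too high. The path spans a reaction energy that comes to 3.3 kcal/mol between the minima at the two ends of the path, in electronic energy at ωB97M-V/def2-TZVP//B3LYP-D3(BJ)/def2-SVP in the gas phase. The geometries themselves give a reaction energy that comes to 9.2 kcal/mol between the minima at the two ends of the path, in electronic energy at B3LYP-D3(BJ)/def2-SVP in the gas phase.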